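The question is how the meta and para paths of the addition of `C=CC(=C)c1ccc(F)cc1` to `CC#CC#N` compare in their bonds, their barriers and their transition states.

Start with the drawn structures. In the diene `Fc1ccc([C:7]([CH:3]=[CH2:6])=[CH2:9])cc1` the fluorophenyl group sits on the inner carbon C7. C7 is bonded to the methylene end C9, and the other inner carbon, C3, is bonded to the methylene end C6. The fluorine sits on the aryl ring and is bonded to no reacting atom. In the alkyne `C[C:1]#[C:5]C#N` the triple bond joins C1 and C5: C1 carries the methyl group and C5 carries the cyano group. Each end of the diene can meet either end of the alkyne, and that choice is the fork.

The meta path is drawn as `Fc1ccc([C:7]([CH:3]=[CH2:6])=[CH2:9])cc1.C[C:1]#[C:5]C#N>>C[C:1]1=[C:5](C#N)[CH2:9][C:7](c2ccc(F)cc2)=[CH:3][CH2:6]1`. Here C6-C1 and C9-C5 form. The para path is drawn as `Fc1ccc([C:7]([CH:3]=[CH2:6])=[CH2:9])cc1.C[C:1]#[C:5]C#N>>C[C:1]1=[C:5](C#N)[CH2:6][CH:3]=[C:7](c2ccc(F)cc2)[CH2:9]1`. Here C6-C5 and C9-C1 form. Both products are six-membered rings. In both, C3-C7 rises to a double bond, while C6-C3 and C7-C9 drop to single bonds. The triple bond C1-C5 ends as a ring double bond. The two rings differ in one respect: in the meta ring C9 stands between C7 and C5, and in the para ring C7 and C5 lie opposite each other.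

What do these structures lead one to expect? The forecaster reasoned that the aryl ring would donate into the diene. It reasoned that the cyano group would pull density out of the triple bond. The forecaster expected the largest frontier density on C9 and not on C6. It expected the larger accepting coefficient on C1 and the smaller one on C5. The best match would then join C9 with C1 and C6 with C5. The meta path would pair the large end C9 with the small end C5 and would lose part of that stabilization. The forecaster expected that the para path would have the lower barrier.

What follows is electronic energy at ωB97M-V/def2-TZVP on geometries from B3LYP-D3(BJ)/def2-SVP in the gas phase, with each barrier counted from the separated molecules, wherever nothing else is named. On the barriers themselves, the blind forecast that the para path would have the lower barrier does not hold: the barrier in electronic energy above the separated molecules at ωB97M-V/def2-TZVP//B3LYP-D3(BJ)/def2-SVP in the gas phase on the para path, 21.3 kcal/mol, and that on the meta path, 20.9 kcal/mol, are about the same. Put as a single gap, the barrier in electronic energy above the separated molecules at ωB97M-V/def2-TZVP//B3LYP-D3(BJ)/def2-SVP in the gas phase of the meta path and that of the para path lie 0.4 kcal/mol apart, which counts as about the same. The meta path and the para path lie too close to name a winner.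

Next come the transition states, where the reacting atoms of each path form a ring of six atoms. How far have the new bonds come there? The bond orders are of Wiberg's kind, in the IAO basis and the charges are IAO charges, at B3LYP-D3(BJ)/def2-SVP. For the meta path, C6-C1 stands at 30% of its change in bond order at the meta transition state, and C9-C5 stands at 25% of its change in bond order. The para path has the other pairing of atoms: C6-C5 stands at 20% of its change in bond order at the para transition state, and C9-C1 stands at 36% of its change in bond order. Within that pair, C9-C1 is further along than C6-C5 at the para transition state. On the position of the saddle points, the transition state is early in both paths.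

Charges at the reacting carbons come next. At the diene ends, the two paths are about the same in the charge on C6 and the charge on C9, all at the transition state. The alkyne carbons are the remaining pair: the calculation has C1 with a charge of 0.03 e at the meta transition state and C5 with a charge of -0.11 e. On the para path it has C1 with a charge of 0.03 e at the para transition state and C5 with a charge of -0.11 e.

For the products, the reaction energy in electronic energy between the separate, relaxed molecules of the two sides at ωB97M-V/def2-TZVP//B3LYP-D3(BJ)/def2-SVP in the gas phase on the para path, -65.4 kcal/mol, and that on the meta path, -65.3 kcal/mol, are about the same. A second pair of barriers remains: the barrier in electronic energy above the separated molecules at B3LYP-D3(BJ)/def2-SVP in the gas phase on the para path, 15.0 kcal/mol, and that on the meta path, 15.4 kcal/mol, are about the same.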